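Start where nothing has happened yet: two separate molecules. One is `C=C[C:3]#[N+:4][O-:5]`, a vinyl group attached to C3, then a carbon-nitrogen triple bond to N4, then the oxygen O5 carrying the formal negative charge while N4 carries the positive one. The other is `CC/[CH:6]=[CH:8]/[N+](=O)[O-]`, an alkene whose carbon C6 holds an ethyl group and whose carbon C8 holds the nitro group, the two substituents trans across the double bond.

The product is `C=C[C:3]1=[N:4][O:5][C@@H:6](CC)[C@@H:8]1[N+](=O)[O-]`. Reading it against the starting materials, C3-C8 forms and O5-C6 forms, and the result is a ring of five atoms made up of C3, N4, O5, C6 and C8. As drawn, C3-N4 drops to a double bond. C8-C6 drops to a single bond. The vinyl group, the ethyl group and the nitro group come through untouched, and C6 and C8 become stereocentres.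

That leaves several things open. How long are the two new bonds at different places along the way? Where on the path does the transition state lie? How high is the climb? Does one of the two new bonds run ahead of the other at the top, or are they level? Is there any stop on the way?

Some conventions are needed for what comes next: the level is B3LYP-D3(BJ)/def2-SVP in the gas phase and the energies are given in electronic energy, unless something else is named; a barrier is counted from the complex of the two partners; and bond orders are Wiberg bond orders in the IAO basis.

On the shape of the route, the path has a single stage. The reacting atoms form a ring of five atoms at the saddle point, the ring that ends up in the product.

Now walk along it. On the reactant side of the top, the things to look at are the two gaps, carbon to carbon and oxygen to carbon, and the energy that goes with them. In the calculation, 23% into the stretch of the path in which the bonds change, the electronic energy at B3LYP-D3(BJ)/def2-SVP in the gas phase stands at 13.7 kcal/mol above the complex of the two partners; C3-C8 is 2.41 Å long (bond order 0.12), O5-C6 is 2.32 Å long (0.15).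

The next thing to locate is the top itself. Along this route the transition state comes at 38% of the stretch of the path in which the bonds change, and judged by how far the bond changes have come, the transition state is early. For the two new bonds at that place, O5-C6 and C3-C8 are about equally far along at the transition state.

How much does it cost to get there? The path's own level gives a barrier in electronic energy above the complex of the two partners at B3LYP-D3(BJ)/def2-SVP in the gas phase that comes to 16.0 kcal/mol. A single-point energy on the same geometries returns a barrier in electronic energy above the complex of the two partners at ωB97M-V/def2-TZVP//B3LYP-D3(BJ)/def2-SVP in the gas phase that comes to 18.2 kcal/mol.

Past the top, each new bond has a midpoint worth marking. For the carbon-carbon link, C3-C8 reaches half of its change at 53% of the stretch of the path in which the bonds change. For the oxygen-carbon link, O5-C6 reaches half of its change at 55% of that stretch.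

What remains is the product end, where the ring is all but in place and the question is what the two bond lengths, their bond orders and the energy look like. There, 96% into the stretch of the path in which the bonds change, the electronic energy at B3LYP-D3(BJ)/def2-SVP in the gas phase stands at 21.1 kcal/mol below the complex of the two partners; C3-C8 is 1.59 Å long (bond order 0.93), O5-C6 is 1.63 Å long (0.81).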